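`C[Si](C)(C)[C:4]1=[C:2](C(F)(F)F)[CH2:6][CH2:3]1`

The trimethylsilyl group sits on C4 and the trifluoromethyl group on C2, the two carbons of the ring double bond, while C3 and C6 are the two methylene carbons of the four-membered ring. The reaction as drawn is `C[Si](C)(C)[C:4]1=[C:2](C(F)(F)F)[CH2:6][CH2:3]1>>C[Si](C)(C)[C:4]([C:2](C(F)(F)F)=[CH2:6])=[CH2:3]`. As drawn, from left to right, this step is an electrocyclic ring opening of a cyclobutene. C6-C3 breaks, C6-C2 and C4-C3 each rise to a double bond, and C2-C4 drops to a single bond.

The forecaster reasoned that both substituents stood on the alkene carbons and off the breaking bond. It reasoned that the barrier should stay close to the unsubstituted value. It expected the silicon substituent to lower that barrier slightly by stabilizing the transition state. The forecaster judged that the ring opening should release energy. It expected less release than for the parent ring because the two neighbouring substituents would twist the product diene out of planarity.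

How high is the climb? Energies are given in electronic energy at ωB97M-V/def2-TZVP//B3LYP-D3(BJ)/def2-SVP in the gas phase and a barrier is counted from the reactant at its lowest located minimum, unless something else is named. The calculation places the saddle point at a barrier of 37.8 kcal/mol above the reactant at its lowest located minimum, in electronic energy at ωB97M-V/def2-TZVP//B3LYP-D3(BJ)/def2-SVP in the gas phase. The blind forecast of 32.0 kcal/mol for the barrier in electronic energy above the reactant at its lowest located minimum at ωB97M-V/def2-TZVP//B3LYP-D3(BJ)/def2-SVP in the gas phase came out 5.8 kcal/mol too low.

The first correction is zero-point energy, and the saddle point then stands at a barrier of 36.0 kcal/mol above the reactant at its lowest located minimum, in electronic energy with zero-point energy at ωB97M-V/def2-TZVP//B3LYP-D3(BJ)/def2-SVP in the gas phase. The enthalpy of activation is the heat content of the saddle point minus that of the reactant, with zero-point and thermal energies included at each end. In these terms the calculation has a barrier of 35.9 kcal/mol above the reactant at its lowest located minimum, in enthalpy at ωB97M-V/def2-TZVP//B3LYP-D3(BJ)/def2-SVP in the gas phase. Free energy comes next, with a barrier of 36.1 kcal/mol above the reactant at its lowest located minimum, in free energy (harmonic, 1 atm) at ωB97M-V/def2-TZVP//B3LYP-D3(BJ)/def2-SVP in the gas phase. With the Grimme treatment of the low modes and the change of standard state there is a barrier of 36.1 kcal/mol above the reactant at its lowest located minimum, in free energy (low modes after Grimme, 1 M) at ωB97M-V/def2-TZVP//B3LYP-D3(BJ)/def2-SVP in the gas phase.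

Other functionals on the same structures are the next question. On the geometries optimised at B3LYP-D3(BJ)/def2-SVP, the saddle point's and those of the minima on both sides, the barrier in electronic energy above the reactant at its lowest located minimum in the gas phase comes to 35.9 kcal/mol at B3LYP-D3(BJ)/def2-SVP, 37.4 kcal/mol at M06-2X/6-311+G(d,p), 39.6 kcal/mol at PBE0-D3(BJ)/def2-SVP, 39.7 kcal/mol at ωB97X-D/def2-TZVP and 37.8 kcal/mol at ωB97M-V/def2-TZVP. From B3LYP-D3(BJ)/def2-SVP to ωB97X-D/def2-TZVP//B3LYP-D3(BJ)/def2-SVP the barrier, counted from the reactant at its lowest located minimum, rises by 3.8 kcal/mol; both barriers are in electronic energy in the gas phase.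

Continuum solvent models come last. At B3LYP-D3(BJ)/def2-SVP, in electronic energy, the SMD (solvation model based on density) continuum model of acetonitrile in place of the gas phase moves the barrier, counted from the reactant at its lowest located minimum, by 0.5 kcal/mol: the two values count as about the same. At B3LYP-D3(BJ)/def2-SVP, in electronic energy, the SMD (solvation model based on density) continuum model of toluene in place of the gas phase moves the barrier, counted from the reactant at its lowest located minimum, by 0.8 kcal/mol: the two values count as about the same.

The step leads to `C=C(C(=C)[Si](C)(C)C)C(F)(F)F`. The path ends with a reaction energy of -3.3 kcal/mol between the minima at the two ends of the path, in electronic energy at ωB97M-V/def2-TZVP//B3LYP-D3(BJ)/def2-SVP in the gas phase. The blind forecast of -6.0 kcal/mol for the reaction energy in electronic energy between the reactant and the product, each at its lowest located minimum at ωB97M-V/def2-TZVP//B3LYP-D3(BJ)/def2-SVP in the gas phase came out 2.7 kcal/mol too low.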